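`[H]/[N:1]=[CH:7]\C.C1[CH2:4][CH:5]1[OH:3]`

Student: In the reaction of the imine with cyclopropanol, what happens along the path, and in which order do the bonds change?

Tutor: Start with the ring of atoms in which the bonds change. Going round it, you meet N1, C7, C4, C5, O3 and H3, and H3 brings you back to N1. That is a ring of six atoms, made up from both molecules. The imine `[H]/[N:1]=[CH:7]\C` gives N1 and C7, which are joined by a double bond as drawn. The cyclopropanol `C1[CH2:4][CH:5]1[OH:3]` gives the other four: the hydroxyl hydrogen H3, its oxygen O3, the ring carbon C5 that carries the oxygen, and the neighbouring methylene carbon C4.

Now read the product, `C[CH:7]([NH2:1])[CH2:4]C[CH:5]=[O:3]`, against these two. C4-C7 forms and joins the two carbon skeletons. H3-N1 forms, so the nitrogen ends as an amino group. C5-C4 breaks, which opens the three-membered ring. O3-H3 breaks, and the hydrogen leaves the oxygen. Round the ring the remaining two bonds adjust as well: C5-O3 rises to a double bond, giving the aldehyde, and C7-N1 drops to a single bond.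

The drawings leave several things open. Does the hydrogen move while the carbon skeleton is being rebuilt, or do these changes come in sequence? Where on the path does the transition state lie? How high is the climb?

Two conventions are needed to follow the path. On the energies: unless something else is named, an energy here is an electronic energy at B3LYP-D3(BJ)/def2-SVP in the gas phase, and a barrier is counted from the complex of the two partners. On the bonds: bond orders are Wiberg bond orders in the IAO basis and charges are IAO charges.

Take a point on the reactant side of the path and look at where H3 stands between O3 and N1, and at the distance that still separates C4 from C7. The calculation gives that at 26% of the stretch of the path in which the bonds change the electronic energy at B3LYP-D3(BJ)/def2-SVP in the gas phase is 26.8 kcal/mol above the complex of the two partners, with C4-C7 at 2.45 Å (bond order 0.16), H3-N1 at 1.29 Å (0.42), C5-C4 at 1.75 Å (0.72), O3-H3 at 1.18 Å (0.47).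

Where is the top of the climb? According to the calculation, the transition state lies at 35% of the stretch of the path in which the bonds change. For the two bonds to the hydrogen at that place it finds that O3-H3 and H3-N1 are about equally far along at the transition state.

How high is that top? The calculation gives a barrier of 30.1 kcal/mol in electronic energy above the complex of the two partners at B3LYP-D3(BJ)/def2-SVP in the gas phase. A second treatment of the energy on the same geometries gives a barrier of 36.1 kcal/mol in electronic energy above the complex of the two partners at ωB97M-V/def2-TZVP//B3LYP-D3(BJ)/def2-SVP in the gas phase.

Next, go to the product side. Look again at the same four bonds, this time with your eye on the carbon atoms: how open is the three-membered ring at C5-C4, and how close has C4 come to C7? The calculation gives that at 73% of the stretch of the path in which the bonds change the electronic energy at B3LYP-D3(BJ)/def2-SVP in the gas phase is 13.8 kcal/mol above the complex of the two partners, with C4-C7 at 2.10 Å (bond order 0.70), H3-N1 at 1.02 Å (0.84), C5-C4 at 2.15 Å (0.14), O3-H3 at 1.78 Å (0.07).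

That leaves your question about the sequence. For the two bonds to the hydrogen, along the path O3-H3 and H3-N1 change together. For the new carbon-carbon bond set against the hydrogen's arrival on nitrogen, the calculation finds that along the path C4-C7 lags behind H3-N1.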